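In `c1ccc([C:2]#[N+:3][N-:1][C:9](C2OCCO2)=[CH2:4])cc1>>c1ccc([C:2]2=[N:3][N:1]=[C:9](C3OCCO3)[CH2:4]2)cc1`, C2-C4 is the bond to be made, and N1-C9, C2-N3 and C9-C4 are the bonds whose order changes; no bond between these atoms comes apart. The step drawn here, read from left to right, is a 1,5-electrocyclisation of an N-vinyl nitrile imine.

The reactant holds an open chain of five atoms, C4, C9, N1, N3 and C2, with its two ends unconnected. C2 carries a phenyl ring and has one further neighbour, N3, to which it is drawn with a triple bond. N3 bears a formal positive charge and N1 a formal negative charge, and the two nitrogens are joined by a single bond. N1 is attached to C9, an alkene carbon. C9 is doubly bonded to C4, a methylene end with two hydrogens, and its third substituent is a dioxolane ring, a five-membered ring with two oxygens, attached through the carbon that lies between those oxygens. That ring and the phenyl ring stand outside the reacting chain, and neither changes its bonds in the step.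

C2-C4 forms and joins the two ends of the chain. C9-C4 drops to a single bond, and N1-C9 rises to a double bond. C2-N3, a triple bond in the reactant, is drawn as a double bond in the product. The new ring has five members, and its two nitrogens are adjacent. The formal charges are gone. C2 now bears the phenyl ring, N3 and C4; C4 is a methylene group between C2 and C9; C9 keeps the dioxolane ring.

Geometries from B3LYP-D3(BJ)/def2-SVP; on them electronic energies in the gas phase, barriers from the reactant at its lowest located minimum. The barrier of this step: 18.5 kcal/mol at B3LYP-D3(BJ)/def2-SVP; 16.3 kcal/mol at B3LYP-D3(BJ)/def2-TZVP; the move, -2.2 kcal/mol. Over 100 steps of the class, computed alike, that change has a median of -1.2 kcal/mol; its middle eight tenths run from -1.5 kcal/mol to -0.8 kcal/mol: this step lies under the lower end of that span. A next step of this class computed alike: its barrier at B3LYP-D3(BJ)/def2-SVP plus the class's median, give or take 0.4 kcal/mol, is what to expect at B3LYP-D3(BJ)/def2-TZVP: it held in eight of ten or more of these steps. For this step the sum is 17.3 kcal/mol and the barrier at B3LYP-D3(BJ)/def2-TZVP 16.3 kcal/mol: 1.0 kcal/mol apart, outside the allowance; with nothing added the two barriers lie 2.2 kcal/mol apart; this step is itself among the 100 steps counted.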